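What sits on the reacting atoms of `COc1cccc([C:3]2=[C:7](C)[CH2:4][S:6](=O)(=O)[CH2:2]2)c1>>COc1cccc([C:3]([C:7](C)=[CH2:4])=[CH2:2])c1.O=[S:6]=O`? S6 carries two oxo groups and two ring methylene carbons, C2 and C4, each with two hydrogens. C3, the neighbour of C2, bears a methoxyphenyl group, and C7, the neighbour of C4, bears a methyl group. C3 and C7 carry no hydrogen.

As drawn, from left to right, this step is a cheletropic loss of sulfur dioxide from a 3-sulfolene to a diene.

Which molecules stand on the two sides? The left side holds one molecule, `COc1cccc([C:3]2=[C:7](C)[CH2:4][S:6](=O)(=O)[CH2:2]2)c1`. Its sulfur-containing ring is five-membered, with four carbons and one sulfur, and one single bond joins it to a benzene ring that has a methoxy group in the meta position. The double bond of the five-membered ring joins C3 and C7. The right side holds two molecules, the diene `[CH2:4]=[C:7](C)[C:3](=[CH2:2])c1cccc(OC)c1` and sulfur dioxide `O=[S:6]=O`. The backbone of the diene runs C2, C3, C7, C4, with C2 and C4 as its methylene ends. Sulfur dioxide is S6 with its two oxygens, bonded to no carbon.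

Which bonds are gone on the right? C4-S6 breaks, and C2-S6 breaks. These two bonds are the only links of S6 to carbon, and the five-membered ring is open once they are gone.

Which bonds are new on the right? No pair of atoms that stood apart on the left is bonded on the right. Among the carbons, C4-C7 rises to a double bond, and C3-C2 rises to a double bond. C7-C3 drops to a single bond.

One set of geometries, optimised at B3LYP-D3(BJ)/def2-SVP, serves both levels; by reaction energy is meant the difference between the separate, relaxed molecules of the two sides; the comparison is of electronic energies in the gas phase. For this step the calculation gives a reaction energy of 4.5 kcal/mol at B3LYP/def2-SVP and of 10.9 kcal/mol at B3LYP-D3(BJ)/def2-SVP: a shift of +6.4 kcal/mol. For this class (493 counted steps), the shift has its median at +7.6 kcal/mol; +6.3 kcal/mol to +10.1 kcal/mol holds eight of ten; this step is among those counted and lies inside that span. For a further step of this class, the class's rule gives its reaction energy at B3LYP-D3(BJ)/def2-SVP as the one at B3LYP/def2-SVP plus 7.6 kcal/mol, with a margin of 2.5 kcal/mol, that span's farthest reach from its median; what the margin covers is the shift's spread among the counted steps, not the error of either level. For this step the rule yields 4.5 kcal/mol plus 7.6 kcal/mol, that is 12.1 kcal/mol; the calculation at B3LYP-D3(BJ)/def2-SVP has 10.9 kcal/mol, 1.2 kcal/mol away, inside the margin. B3LYP-D3(BJ)/def2-SVP puts this step's reaction energy too low: on the same geometries ωB97M-V/def2-TZVP gives +20.0 kcal/mol.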